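Question: which bonds change in the step `CC(C)(C)OC(=O)[C@H:1]([C:2]#[CH:9])[O:7][CH:4]=[CH2:6]>>CC(C)(C)OC(=O)[CH:1]=[C:2]=[CH:9][CH2:6][CH:4]=[O:7]`, and what barrier does the calculation give for it?

The ring of atoms in which the bonds change is C1, C2, C9, C6, C4 and O7, six atoms at the saddle point, and in the transition state the ester carbonyl group is s-cis to the forming C1-C2 double bond. The reactant `[CH:9]#[C:2][C@H:1]([O:7][CH:4]=[CH2:6])C(=O)OC(C)(C)C` can be read along its skeleton. C1 is a stereocentre with one hydrogen, and it bears three further groups: the tert-butyl ester group, the alkyne through C2, and O7. C2 and C9 are the alkyne carbons, and C9 carries the terminal hydrogen. O7 is an ether oxygen that links C1 to C4, and C4 and C6 are the vinyl group, with C6 as its methylene end. Along the bonds the chain runs C9, C2, C1, O7, C4, C6, and its two ends are unbonded in the reactant.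

C6-C9 forms, joining the methylene end of the vinyl group to the alkyne terminus. O7-C1 breaks, and O7 parts from the carbon that bears the ester group. The other four bonds of the ring change order. C4-O7 rises to a double bond, and O7 becomes the oxygen of an aldehyde. C6-C4 drops to a single bond. C1-C2 rises to a double bond. C2-C9, drawn triple in the reactant, is drawn double in the product. Going round the ring, gain and loss of bond order alternate at every bond. The product `CC(C)(C)OC(=O)[CH:1]=[C:2]=[CH:9][CH2:6][CH:4]=[O:7]` has an allene in C1, C2 and C9, with the ester group on C1, and C9 is joined through the methylene carbon C6 to the aldehyde carbon C4. No bond of the ester group or the tert-butyl group changes in this step.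

No structure was relaxed in a solvent: each number there rests on single points at the gas-phase geometries and is set against the gas phase; energies are electronic, at B3LYP-D3(BJ)/def2-SVP, the barrier counted from the minimum at the reactant end of the path; 0.5 kcal/mol or less counts as about the same. The calculation gives the step a barrier of 24.1 kcal/mol in the gas phase. The conductor-like model raises the barrier by 0.2 kcal/mol in acetonitrile and raises it by 0.2 kcal/mol in toluene: both count as about the same as in the gas phase. SMD lowers the barrier by 0.2 kcal/mol in acetonitrile and lowers it by 0.6 kcal/mol in toluene: the first counts as about the same as in the gas phase. Between the conductor-like model and SMD the barrier differs most for toluene: by 0.8 kcal/mol, SMD's being the lower. The charges are IAO charges. The labelled atoms are C1, the carbon bearing the ester group, C2 and C9 of the alkyne, O7, and C4 and C6 of the vinyl group; at them C6-C9 forms, O7-C1 breaks, and C4-O7, C1-C2, C6-C4 and C2-C9 change bond order. The labelled atoms bear about as much charge, whatever its sign, at the transition state as at the reactant end of the path. Take 100 steps computed alike whose labelled atoms bear about as much charge, signs aside, at the transition state: acetonitrile in the conductor-like model lowers the barrier in 51 of them, leaves it about the same in 33 and raises it in 16; this step is among the 33 with about the same barrier; in SMD acetonitrile leaves this step's barrier about the same.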